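Which bonds have to be made and broken in `COC(=O)[c:2]1c(=O)o[cH:3][cH:1][cH:8]1.CO/[CH:9]=[CH:5]/C>>COC(=O)[C@@:2]12C(=O)O[C@@H:3]([CH:1]=[CH:8]1)[C@H:5](C)[C@H:9]2OC`, and how high is the barrier of this step? The step drawn here, read from left to right, is a Diels-Alder reaction of a 2-pyrone with an alkene. Two bonds have to be made, C2-C9 and C3-C5, and no bond breaks as drawn. Within the pyrone, C2-C8 drops to a single bond, C1-C3 drops to a single bond and C8-C1 rises to a double bond; within the alkene, C9-C5 drops to a single bond. The pyrone `COC(=O)[c:2]1[cH:8][cH:1][cH:3]oc1=O` is a six-membered ring of five carbons and one oxygen. C2 bears the methyl ester group and is bonded to the ring carbonyl carbon and to C8; C8 and C1 bear one hydrogen each; C3 bears one hydrogen and is bonded to the ring oxygen. The alkene `C/[CH:5]=[CH:9]/OC` has the methoxy group and one hydrogen on C9, the methyl group and one hydrogen on C5, with the methoxy and methyl groups trans across the double bond. The product `COC(=O)[C@:2]12[CH:8]=[CH:1][C@H:3](OC1=O)[C@H:5](C)[C@H:9]2OC` is bicyclic: its new six-membered carbocycle runs through C2, C8, C1, C3, C5 and C9, and the carbonyl carbon and oxygen of the former pyrone form a bridge between C2 and C3. C2 is now a quaternary carbon carrying the ester group, the carbonyl carbon of the bridge, C8 and C9; C3 carries the bridge oxygen, C1, C5 and one hydrogen; C5 and C9 are now saturated ring carbons with the methyl and the methoxy group respectively. The two barriers told here count from the separated molecules; in this class two molecules meet at the saddle point; all at B3LYP-D3(BJ)/def2-SVP, geometries and harmonic frequencies too, as ideal gases at 298.15 K and 1 atm each. To reach a free energy of activation the electronic barrier is corrected for zero-point energy, for thermal enthalpy and, through minus the temperature times its change, for entropy. In electronic energy the barrier is 10.7 kcal/mol, in free energy 25.2 kcal/mol: this step's correction comes to +14.5 kcal/mol. At the saddle point the two partners travel and tumble as one body; the free motion that is lost shows in the entropy term, +13.9 kcal/mol by itself. +15.5 kcal/mol is the median correction over 180 of the class's steps, and +14.8 kcal/mol to +16.3 kcal/mol holds four in five of them; the step told here lies under that range. The rule to carry over: electronic barrier plus 15.5 kcal/mol gives the barrier in free energy, within 0.8 kcal/mol for at least four in five counted steps. On this step the rule predicts 26.2 kcal/mol, the calculation finds 25.2 kcal/mol, 1.0 kcal/mol away, outside the margin.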